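The bonds to be made in `c1ccc([N-:8][N+:4]#[CH:7])cc1.C1C[C:3](=[O:1])C1>>c1ccc([N:8]2[N:4]=[CH:7][O:1][C:3]23CCC3)cc1` are C7-O1 and N8-C3. Of the bonds already present, C7-N4 drops from a triple to a double bond and O1-C3 drops to a single bond. As drawn, from left to right, this step is a 1,3-dipolar cycloaddition of a nitrile imine to a carbonyl group.

The nitrile imine, `[CH:7]#[N+:4][N-:8]c1ccccc1`, is a chain of three atoms, N8, N4 and C7, with a phenyl group at one end. N8 carries that phenyl group and a formal negative charge. N4, in the middle, carries a formal positive charge and is bonded only to N8 and C7. C7, at the other end, carries one hydrogen. The ketone, `[O:1]=[C:3]1CCC1`, has its carbonyl group on a four-membered ring of carbon atoms. C3 is the carbonyl carbon and a member of that ring, flanked by two methylene groups, and a third methylene group completes the ring. O1 is bonded to C3 alone.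

The two ends of the chain meet the two ends of the carbonyl group: C7 takes the oxygen, and N8 takes the carbon. The chain brings three atoms to the new ring, and the carbonyl group brings two. New in `[CH:7]1=[N:4][N:8](c2ccccc2)[C:3]2(CCC2)[O:1]1` is a five-membered ring of N8, N4, C7, O1 and C3, with the formal charges gone. N8 now bears the phenyl group and C3, C7 bears its hydrogen and O1, and C3 is a spiro atom shared by the new ring and the four-membered ring.

Gas phase, electronic energies, barriers from the separated molecules; the geometries come from B3LYP-D3(BJ)/def2-SVP. Between B3LYP/def2-SVP and B3LYP-D3(BJ)/def2-SVP this step's barrier moves by -8.0 kcal/mol: from 13.8 kcal/mol to 5.8 kcal/mol. Over 39 steps of the class, computed alike, that change has a median of -6.7 kcal/mol; its middle eight tenths run from -8.2 kcal/mol to -4.3 kcal/mol: this step lies inside that span. A next step of this class computed alike: its barrier at B3LYP/def2-SVP plus the class's median, give or take 2.4 kcal/mol, is what to expect at B3LYP-D3(BJ)/def2-SVP: it held in eight of ten or more of these steps. For this step too the sum came within the allowance: 7.1 kcal/mol, 1.3 kcal/mol from its barrier at B3LYP-D3(BJ)/def2-SVP; taken as it is, the barrier at B3LYP/def2-SVP misses that at B3LYP-D3(BJ)/def2-SVP by 8.0 kcal/mol; this step is itself among the 39 steps counted.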